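Where between reactant and product does the transition state of this step lie? Let us write the step on the board: `CS(=O)(=O)[N:8]=[N+:3]=[N-:1].CN(C)C(=O)[CH:6]=[CH2:4]>>CN(C)C(=O)[C@H:6]1[N:8](S(C)(=O)=O)[N:3]=[N:1][CH2:4]1`. As drawn, from left to right, this step is a 1,3-dipolar cycloaddition of an azide to an alkene. Partner A is `CS(=O)(=O)[N:8]=[N+:3]=[N-:1]`, which bears N1, N3 and N8, and partner B is `[CH2:4]=[CH:6]C(=O)N(C)C`, which bears C4 and C6.

We start by reading the drawing. N8 carries the methylsulfonyl group, N3 stands in the middle of the nitrogen chain with a formal plus charge, and N1 at the far end has a formal minus charge. On the other molecule, C6 carries the dimethylamide group and C4 is the methylene end. Two bonds form, N8-C6 and N1-C4. C6-C4 drops to a single bond, and so does N8-N3. The product is a five-membered ring of three nitrogens and two carbons.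

How long are the two forming bonds at the saddle point? In the optimised structure we find lengths of 2.20 Å for N8-C6 and 2.02 Å for N1-C4 at the transition state. Charges are IAO charges and bond orders are Wiberg bond orders in the IAO basis, at B3LYP-D3(BJ)/def2-SVP. How far has each new bond come on that scale? The bond order of N8-C6 at the transition state, 0.29, is smaller than that of N1-C4, 0.43. Put as progress, N8-C6 has covered 31% of the way to its product bond order at the transition state, and N1-C4 has covered 43% of the way to its product bond order. The two forming bonds have made 37% of their change in bond order on average, and the calculation places a synchronicity of 0.83 at the transition state beside that. What about the bonds already present in the partners? Here we read a C6-C4 bond order of 1.49 at the transition state, an N8-N3 bond order of 1.38 and an N3-N1 bond order of 2.09. Now we can place the saddle point on the path: the path has a single stage, and this is an early transition state.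

That leaves the energies, so we fix the convention. Here the level is ωB97M-V/def2-TZVP//B3LYP-D3(BJ)/def2-SVP in the gas phase, energies are told in enthalpy and a barrier is measured from the complex of the two partners, save where something else is named. How high is the climb? The calculation gives a barrier that comes to 22.1 kcal/mol above the complex of the two partners, in enthalpy at ωB97M-V/def2-TZVP//B3LYP-D3(BJ)/def2-SVP in the gas phase.

What does it cost, in electronic energy, to bend each partner into shape? The electronic distortion energy of partner B at B3LYP-D3(BJ)/def2-SVP in the gas phase, 7.4 kcal/mol, is smaller than that of partner A, 27.6 kcal/mol. Once the attraction between the bent partners enters, the account closes: the 27.6 kcal/mol of electronic energy to distort partner A, the 7.4 kcal/mol of electronic energy to distort partner B and the electronic interaction energy of -31.2 kcal/mol between them add up to the barrier of 3.8 kcal/mol in electronic energy above the separated molecules at B3LYP-D3(BJ)/def2-SVP in the gas phase.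

Where does the step end? Back in enthalpy, the path closes on the ring with a -20.9 kcal/mol reaction energy between the minima at the two ends of the path, in enthalpy at ωB97M-V/def2-TZVP//B3LYP-D3(BJ)/def2-SVP in the gas phase.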